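`C/[C:6](c1cccc(F)c1)=[S+:3]\[O-:2].FC(F)(F)[C:7]#[CH:4]>>C[C@:6]1(c2cccc(F)c2)[S:3][O:2][C:7](C(F)(F)F)=[CH:4]1`

`C/[C:6](C1OCCO1)=[S+:3]\[O-:2].FC(F)(F)[C:7]#[CH:4]>>C[C@@:6]1(C2OCCO2)[S:3][O:2][C:7](C(F)(F)F)=[CH:4]1`

Read from left to right, both reactions drawn here are of one class: each is a 1,3-dipolar cycloaddition of a sulfine (a thiocarbonyl oxide) to an alkyne.

Same in both: the alkyne and the sulfine core. The alkyne is terminal, with the hydrogen on C4 and the trifluoromethyl group on C7. The sulfine core is the three-atom unit C6, S3, O2: C6 is double-bonded to S3, S3 carries a formal plus charge, O2 carries a formal minus charge, and C6 has a methyl group. Two bonds form, C6-C4 and O2-C7, one at each end of that unit. Nothing is drawn as breaking outright. C6-S3 drops to a single bond. C4-C7 is a triple bond in the alkyne and a double bond in the product.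

The one changed group is the other substituent on C6, an atom that gains a bond. In the 3-fluorophenyl member it is a benzene ring joined to C6, with fluorine meta to the point of attachment. In the 1,3-dioxolan-2-yl member it is a saturated ring of five atoms, two oxygens and three carbons, joined to C6 through the carbon between the two oxygens.

Each product is a neutral ring of five atoms: C6, S3, O2, C7, C4, with sulfur bonded to oxygen. C6 is now a tetrahedral stereocentre bearing the methyl group, the varied group, S3 and C4. C7 keeps the trifluoromethyl group, and C4 keeps its hydrogen.

Two barriers that lie 1.0 kcal/mol or less apart count as too close to call; each structure is the one optimised at B3LYP-D3(BJ)/def2-SVP, whatever the level of its energy; every barrier below is an electronic energy in the gas phase; for either member a barrier is the height above the separated molecules.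

For the 3-fluorophenyl member the barrier at M06-2X/def2-TZVP is 20.2 kcal/mol, for the 1,3-dioxolan-2-yl member it is 21.1 kcal/mol: 0.9 kcal/mol apart, and so too close to call.

The 3-fluorophenyl member comes to a barrier of 19.4 kcal/mol at ωB97M-V/def2-TZVP, the 1,3-dioxolan-2-yl member to one of 20.6 kcal/mol: the two lie 1.2 kcal/mol apart, and the 3-fluorophenyl member has the lower barrier.

The 3-fluorophenyl member's barrier moves by -0.8 kcal/mol from M06-2X/def2-TZVP to ωB97M-V/def2-TZVP, the 1,3-dioxolan-2-yl member's by -0.5 kcal/mol; the gap between the two, counted as the 1,3-dioxolan-2-yl member's barrier less the 3-fluorophenyl member's, changes from +0.9 kcal/mol to +1.2 kcal/mol, by 0.3 kcal/mol.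

Across 566 counted pairs of 461 reactions in this class, a single barrier moves by a median of 0.6 kcal/mol, the gap of a pair by a median of 0.2 kcal/mol, signs left aside; eight of ten gaps stay within 0.5 kcal/mol; among the 259 pairs with a called gap at M06-2X/def2-TZVP the order is the same at ωB97M-V/def2-TZVP for 251, the other way round for none and too close to call for 8; the count takes in this pair too.

Where a further pair of the class comes in, the gap at M06-2X/def2-TZVP stands for the gap at ωB97M-V/def2-TZVP, give or take 0.5 kcal/mol in eight cases of ten; a barrier by itself moves by 0.6 kcal/mol in the median, at least twice as far as a gap (0.2 kcal/mol); none of these numbers says how accurate either level is.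

With 0.3 kcal/mol, the move of this pair's gap lies within the allowance of 0.5 kcal/mol; at M06-2X/def2-TZVP the two are too close to call; at ωB97M-V/def2-TZVP the 3-fluorophenyl member has the lower barrier.

How often such an estimate holds was counted on some computed cases of the class; for further cases it may hold less often.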